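Take a look at the step as drawn, `C/[N:7]=[CH:5]/C.C[C:8](=O)[NH2:3]>>C[N:7]([C:8](C)=O)[CH:5](C)[NH2:3]`, and start with what sits on the reacting atoms. On the left, C5 carries a methyl group and one hydrogen, N7 carries a methyl group, and a double bond joins these two atoms: that molecule is an imine. Beside it stands an amide, in which C8 carries a methyl group and a doubly bonded oxygen, and N3 is the amino nitrogen with its two hydrogens. By its class are meant the steps of two public data sets, computed anew, that share its pattern of bonds formed, broken and changed in order between the same elements.

So what has to happen between these two molecules? Read the connections on both sides of the arrow. N3 is joined to C8 on the left and to C5 on the right. Which bonds does that touch? C8-N3 breaks and C5-N3 forms. And where does C8 go? It is bonded to N7 on the right, so N7-C8 forms. What becomes of the double bond of the imine? C5-N7 drops to a single bond. How many atoms take part in these changes? Four: at the saddle point the reacting atoms C5, N3, C8 and N7 form a ring of four atoms. Neither reactant carries a formal charge, and the product carries none either. The three methyl groups, the oxygen on C8, the hydrogen on C5 and the two hydrogens on N3 stay on their atoms.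

What is new in the product? N7 now bears three carbons: its methyl group, C5 and the acetyl carbon C8. C5 now bears two nitrogens, N7 and the amino nitrogen N3, beside its methyl group and its hydrogen.

Counted from the separated molecules: electronic energies, gas phase, geometries from B3LYP-D3(BJ)/def2-SVP throughout. From M06-2X/def2-TZVP to ωB97M-V/def2-TZVP this step's barrier goes from 52.4 kcal/mol to 52.1 kcal/mol: by -0.3 kcal/mol. Of its class 106 steps are computed alike: for them that move has a median of -0.8 kcal/mol, and eight of ten lie between -1.7 kcal/mol and 0.0 kcal/mol: this step lies inside that span. What to allow for on a next step of this class computed alike: 0.9 kcal/mol around the barrier at M06-2X/def2-TZVP with the class's median added, as in eight of ten or more of these steps. This step's own sum, 51.6 kcal/mol, misses its barrier at ωB97M-V/def2-TZVP by 0.5 kcal/mol: within the allowance; taken as it is, the barrier at M06-2X/def2-TZVP misses that at ωB97M-V/def2-TZVP by 0.3 kcal/mol; this step is itself among the 106 steps counted.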